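`CC(=O)/[C:9](C)=[S+:4]/[O-:2].c1coc(C[C:6]#[CH:3])n1`

Five atoms make up the ring in which the bonds change: C9, S4 and O2 from one partner, C3 and C6 from the other. The reaction as drawn is `CC(=O)/[C:9](C)=[S+:4]/[O-:2].c1coc(C[C:6]#[CH:3])n1>>CC(=O)[C@:9]1(C)[S:4][O:2][CH:3]=[C:6]1Cc1ncco1`. The step drawn here, read from left to right, is a 1,3-dipolar cycloaddition of a sulfine (a thiocarbonyl oxide) to an alkyne. This sulfine has two forms, and this step starts from the one with the larger group on carbon across from the oxygen; its barrier and reaction energy count from that form alone.

The sulfine `CC(=O)/[C:9](C)=[S+:4]/[O-:2]` carries a methyl group and an acetyl group on C9. C9 is double-bonded to S4, and S4 bears O2, with a formal positive charge on S4 and a formal negative charge on O2. The alkyne `[CH:3]#[C:6]Cc1ncco1` has its triple bond between C6 and C3: C3 is the terminal carbon with its hydrogen, and C6 is joined through a methylene group to an oxazole ring. Two bonds form, C9-C6 and O2-C3, and S4 stays linked to both C9 and O2, so a five-membered ring closes in the product `CC(=O)[C@:9]1(C)[S:4][O:2][CH:3]=[C:6]1Cc1ncco1`. In that ring C9-S4 drops to a single bond, C6-C3 drops to a double bond, and the formal charges on S4 and O2 are gone. S4-O2 is drawn as a single bond on both sides of the arrow. C9 is now a stereocentre holding the methyl group, the acetyl group, S4 and C6, and C3 keeps its hydrogen and is bonded to O2. The oxazole ring and the acetyl group are drawn unchanged.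

Two conventions come in here. Unless something else is named, an energy here is an electronic energy at B3LYP-D3(BJ)/def2-SVP in the gas phase and a barrier is counted from the complex of the two partners. Bond orders are Wiberg bond orders in the IAO basis and charges are IAO charges.

For the pair C9-C6 and O2-C3, the calculation finds that once 4% of the stretch of the path in which the bonds change lies behind, the electronic energy at B3LYP-D3(BJ)/def2-SVP in the gas phase has come to 12.4 kcal/mol above the complex of the two partners; C9-C6 measures 2.69 Å (bond order 0.05), O2-C3 measures 2.40 Å (0.08). Where does the transition state lie on this path? The transition state is reached at 39% of the stretch of the path in which the bonds change. How high does it stand? In the calculation the climb to it comes out as a 22.9 kcal/mol barrier at B3LYP-D3(BJ)/def2-SVP in the gas phase, in electronic energy, above the complex of the two partners. Beside it stands a 31.4 kcal/mol barrier at ωB97M-V/def2-TZVP//B3LYP-D3(BJ)/def2-SVP in the gas phase, in electronic energy, above the complex of the two partners. In shape this transition state is s-trans: the non-reacting carbonyl group on C9 has its oxygen on the side of its bond to C9 away from the double bond C9-S4. How far have the two forming bonds come at the transition state? Early or late is judged here by the bond orders: on average the two forming bonds have come 32% of their way at the transition state (early under 40%, late over 60%), which makes it early; the place on the way, in per cent of the stretch, is a second measure.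

Back at the pair C9-C6 and O2-C3, once 51% of the stretch of the path in which the bonds change lies behind, the electronic energy at B3LYP-D3(BJ)/def2-SVP in the gas phase has come to 20.1 kcal/mol above the complex of the two partners; C9-C6 measures 2.19 Å (bond order 0.46), O2-C3 measures 1.90 Å (0.55). The path goes on beyond the point at 51% of that stretch: the energy there is still 72.1 kcal/mol above the minimum at the product end of the path. In the calculation the step has a reaction energy of -52.0 kcal/mol at B3LYP-D3(BJ)/def2-SVP in the gas phase, in electronic energy, between the minima at the two ends of the path. Oxidised sulfur needs a larger basis than def2-SVP. On the same geometries the more reliable ωB97M-V/def2-TZVP gives this step a reaction energy of -43.3 kcal/mol.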